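On seeing `COC(=O)C[N+:1](=[CH2:6])[O-:7].COB(OC)[C:3]#[CH:8]>>COB(OC)[C:3]1=[CH:8][O:7][N:1](CC(=O)OC)[CH2:6]1`, the forecaster thought that the carbon end C6 carried no substituent and stood open to attack. As drawn, from left to right, this step is a 1,3-dipolar cycloaddition of a nitrone to an alkyne. Partner A is `[CH2:6]=[N+:1]([O-:7])CC(=O)OC`, which bears N1, C6 and O7, and partner B is `[CH:8]#[C:3]B(OC)OC`, which bears C3 and C8.

Start with what the drawing shows. C6 carries two hydrogens, and N1 carries a methylene that bears the methyl ester group. On the other molecule, boron with its two methoxy groups sits on C3, and C8 carries a hydrogen. Two bonds form, C6-C3 and O7-C8, and they close a five-membered ring of N1, C6, C3, C8 and O7. C6-N1 drops to a single bond, and C3-C8 goes from a triple bond to the ring double bond.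

The forecaster reasoned that the empty p orbital on boron would leave the triple bond short of electrons. It argued that C8 should be the electrophilic end of the alkyne. The forecaster thought that O7 should be the nucleophilic end of the dipole and would pair with C8. It expected C6 to pair with C3 as the electrophilic carbon. It also expected O7-C8 to run slightly ahead of C6-C3 and it pictured boron stabilising the charge building at C3. From this, O7-C8 should be the shorter contact at the saddle point. Both contacts should still be long because the alkyne was linear and had to bend as the ring closed. The forecaster reasoned that an open nitrone and an activated alkyne should reach the saddle point readily from their complex. It concluded that the transition state would be central since both bonds should be roughly midway formed and the alkyne had a lot of bending to do.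

Now the optimised structures. The saddle point is a ring of five atoms, and it has a single imaginary frequency of 398i cm-1. The path has a single stage.

Take the carbon end of the dipole. Against C6-C3 at 1.52 Å at the product end of the path stands C6-C3 at 2.25 Å at the transition state. The forecast of 2.28 Å for C6-C3 turned out 0.03 Å too long, which counts as a hit.

The oxygen end comes next. The path closes with O7-C8 at 1.36 Å at the product end of the path, and the optimised structure has O7-C8 at 2.01 Å at the transition state. The forecast of 2.12 Å for O7-C8 turned out 0.11 Å too long, which counts as a hit.

Lengths alone leave open how far each bond has come, so bond orders are the next thing to read. By bond order is meant the Wiberg bond order in the IAO basis, by charge the IAO charge, at B3LYP-D3(BJ)/def2-SVP. The calculation has a bond order of 0.31 for C6-C3 at the transition state and a bond order of 0.37 for O7-C8. C6-C3 has made 30% of its change in bond order, and O7-C8 has made 32% of its change in bond order. The two forming bonds have made 31% of their change in bond order on average. The blind forecast that the transition state would be central does not hold: the saddle point is early.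

Now the energies. What follows is electronic energy at ωB97M-V/def2-TZVP on geometries from B3LYP-D3(BJ)/def2-SVP in the gas phase, with each barrier counted from the complex of the two partners, wherever nothing else is named. The whole step comes with a reaction energy that comes to -46.4 kcal/mol in electronic energy between the minima at the two ends of the path at ωB97M-V/def2-TZVP//B3LYP-D3(BJ)/def2-SVP in the gas phase.

A chemist also wants to see what it costs to bend both molecules into shape, and what the contact between them pays back. The 14.3 kcal/mol of electronic energy to distort partner A, the 8.1 kcal/mol of electronic energy to distort partner B and the electronic interaction energy of -20.3 kcal/mol between them add up to the barrier of 2.1 kcal/mol in electronic energy above the separated molecules at B3LYP-D3(BJ)/def2-SVP in the gas phase.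

The frontier orbitals are worth a look at this stage. The gap from the HOMO of partner A to the LUMO of partner B at B3LYP-D3(BJ)/def2-SVP, 5.9 eV, is smaller than the gap from the HOMO of partner B to the LUMO of partner A at B3LYP-D3(BJ)/def2-SVP, 6.8 eV.

Last comes the climb from the complex, where the calculation gives a 14.0 kcal/mol barrier in electronic energy above the complex of the two partners at ωB97M-V/def2-TZVP//B3LYP-D3(BJ)/def2-SVP in the gas phase. The blind forecast of 13.0 kcal/mol for the barrier in electronic energy above the complex of the two partners at ωB97M-V/def2-TZVP//B3LYP-D3(BJ)/def2-SVP in the gas phase turned out 1.0 kcal/mol too low, which counts as a hit.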